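A furan ring and a sulfoxide sulfur sit on the same ring carbon, with a methylene group next to it, in the reaction `C[S@:3](=[O:8])[C:1]1(c2ccco2)CCCC[CH2:2]1>>C[S:3][OH:8].c1coc([C:1]2=[CH:2]CCCC2)c1`. The step drawn here, read from left to right, is a sulfoxide syn elimination. C1 is a quaternary centre of a six-membered carbocycle, and the furan is joined to it through the carbon next to the furan oxygen. The sulfur, S3, is a stereocentre as drawn and bears a methyl group and the oxygen O8. The neighbouring methylene carbon, C2, carries H2 as one of its two hydrogens. In the same step, H2-C2 breaks, H2-O8 forms and C1-S3 breaks, C2-C1 rises to a double bond, and S3-O8 drops to a single bond. Two molecules result from the one drawn on the left. The new double bond turns the carbocycle into a cyclohexene, in which C1 bears the furan ring and C2 bears one hydrogen. In the other product, a sulfenic acid, S3 bears the methyl group and O8, and O8 bears the former H2. Harmonic frequencies, geometries and energies all come from B3LYP-D3(BJ)/def2-SVP, gas phase; both barriers are heights above the reactant at its lowest located minimum; throughout this class one molecule passes through the saddle point. Vibrations keep half a quantum each even at absolute zero: the zero-point energy; its change on the way to the saddle point goes into the barrier. This step shows 20.7 kcal/mol as electronic barrier and 17.0 kcal/mol with zero-point energy, hence a correction of -3.7 kcal/mol. Counted over 127 of the class's steps, the correction has a median of -3.9 kcal/mol; the middle four fifths reach from -4.3 kcal/mol to -3.6 kcal/mol; the step told here lies inside that range. With 3.9 kcal/mol taken off, the electronic barrier met the barrier with zero-point energy within 0.4 kcal/mol in at least four of five counted steps; the same serves for a further step of the class. Applied here the rule yields 16.8 kcal/mol, the calculation 17.0 kcal/mol; that leaves 0.2 kcal/mol, which is inside the margin.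

How often such an estimate holds was counted on some computed cases of the class; for further cases it may hold less often.

This step's electronic barrier is better taken from ωB97M-V/def2-TZVP, which on the same geometries gives 36.9 kcal/mol.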